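Student: Which bonds have to be made and broken in `C[CH3:9].[H]/N=[CH:1]\[N:6](N)N>>[H]/N=[CH:1]\[CH2:9]C.N[NH:6]N`, and what barrier does the calculation give for that step?

Tutor: What changes in this step is this: a carbon-carbon bond forms, a hydrogen-nitrogen bond forms, a carbon-hydrogen bond breaks and a carbon-nitrogen bond breaks; the class of this step holds steps that start from two molecules, taken from a public data set and computed anew, that share one pattern of such changes with it. In the steps of one class the same bonds change and the same ones share an atom; the members have at most 10 non-hydrogen atoms. By label, C9-C1 and H9-N6 are the two bonds that form, and C9-H9 and N6-C1 are the two that break. Now take the molecules as drawn. One is ethane, a chain of two carbons: C9 is one of them, and it carries H9, two other hydrogens and the methyl group. The other molecule has a single carbon, C1, which bears a hydrogen, a double bond to a nitrogen with a hydrogen of its own, and a single bond to N6. N6 has three single bonds: the one to C1 and one to each of two amino groups. Both molecules are drawn neutral, with no formal charge on any atom. At the saddle point the reacting atoms C9, H9, N6 and C1 form a ring of four atoms. In the products, the new bond C9-C1 gives C1 an ethyl group, which makes an imine with that group on its carbon, and the new bond H9-N6 gives N6 a hydrogen beside its two amino groups, which makes a chain of three nitrogens.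

Geometries from B3LYP-D3(BJ)/def2-SVP; on them electronic energies in the gas phase, barriers from the separated molecules. 82.0 kcal/mol at B3LYP-D3(BJ)/def2-SVP, 85.0 kcal/mol at ωB97M-V/def2-TZVP: this step's barrier moves by +3.0 kcal/mol between the two. Among the 130 steps of its class computed alike the median move is +4.6 kcal/mol; between +3.1 kcal/mol and +6.4 kcal/mol lie eight of ten: this step lies under the lower end of that span. The barrier at ωB97M-V/def2-TZVP of a next step computed alike is estimated by its barrier at B3LYP-D3(BJ)/def2-SVP with the class's median added, give or take 1.8 kcal/mol: of the steps counted, eight of ten or more bear that out. With nothing added this step's barriers at B3LYP-D3(BJ)/def2-SVP and at ωB97M-V/def2-TZVP lie 3.0 kcal/mol apart; adding the median gives 86.6 kcal/mol and leaves 1.6 kcal/mol: within the allowance; that allowance is the span's longer side from the median: a step can lie beyond the end nearer the median and within the allowance. This step is one of the 130 steps counted.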